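Which bonds are made and broken in the step `C[N:8]1[C:2](=O)[CH2:9][C@@H:1]1C>>C/[N:8]=[CH:1]/C.O=[C:2]=[CH2:9]`, and what barrier does the calculation give for it?

C1-C9 and N8-C2 are the two bonds that break, and C9-C2 and C1-N8 are the two bonds that gain double-bond character. By its class are meant the steps of two public data sets, computed anew, that share its pattern of bonds formed, broken and changed in order between the same elements.

The reactant `C[N:8]1[C:2](=O)[CH2:9][C@@H:1]1C` is a beta-lactam, a four-membered cyclic amide whose ring runs from N8 to C2, on to C9 and C1, and back to N8. N8 is the amide nitrogen and carries a methyl group. C2 is the carbonyl carbon, with its oxygen attached by a double bond. C9 is a methylene carbon with two hydrogens, placed between C2 and C1. C1 is a stereocentre that bears one hydrogen and one methyl group.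

C1-C9 and N8-C2 share no atom, and they lie opposite each other in the ring. Cutting both of them turns one molecule into two fragments, with C1-N8 in one and C9-C2 in the other. No new bond joins atoms that were unbonded in the reactant, and no hydrogen changes its atom. The methyl groups remain on C1 and N8, and the oxygen remains on C2.

C1-N8 rises to a double bond in the imine `C/[CH:1]=[N:8]/C`, drawn with the E geometry; C1 now bears one hydrogen, its methyl group and the double bond to N8, and is a stereocentre no longer. C9-C2 rises to a double bond in the ketene `[CH2:9]=[C:2]=O`, where C2 bears two double bonds, one to oxygen and one to C9, and C9 is a terminal methylene carbon. At the saddle point the reacting atoms form a ring of four atoms.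

The geometries come from B3LYP-D3(BJ)/def2-SVP; the barriers, electronic energies in the gas phase, count from the minimum at the reactant end of the path. This step's barrier reads 71.5 kcal/mol at B3LYP/def2-SVP and 70.8 kcal/mol at B3LYP-D3(BJ)/def2-SVP, a move by -0.7 kcal/mol. Eight of ten of the 85 steps of its class computed alike show a move between -0.8 kcal/mol and +0.1 kcal/mol, with a median of -0.5 kcal/mol: this step lies inside that span. Between B3LYP/def2-SVP and B3LYP-D3(BJ)/def2-SVP the class's median move is small, -0.5 kcal/mol: on a next step of this class computed alike it is the allowance that counts: 0.6 kcal/mol around the barrier at B3LYP/def2-SVP with the median added, as in eight of ten or more of these steps. This step's own sum, 71.0 kcal/mol, misses its barrier at B3LYP-D3(BJ)/def2-SVP by 0.2 kcal/mol: within the allowance; taken as it is, the barrier at B3LYP/def2-SVP misses that at B3LYP-D3(BJ)/def2-SVP by 0.7 kcal/mol; this step is itself among the 85 steps counted.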